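A: In `CC(=O)OC[C:5]1([C:1](=[O:4])[N-:2][Br:6])CC1>>CC(=O)OC[C:5]1([N:2]=[C:1]=[O:4])CC1.[Br-:6]`, C5-N2 forms, and C5-C1 and N2-Br6 break.

B: So C5 swaps C1 for N2 as its partner?

A: Yes. C1-N2 rises to a double bond, and C1 stays bonded to O4.

B: What does N2 look like on each side?

A: In the reactant N2 bears the formal negative charge, with C1 and Br6 as neighbours. In the product N2 is bonded to C5 and C1, and Br6 is a free bromide ion.

B: And the rest of the molecule?

A: The three-membered carbon ring and the ester group appear on both sides as drawn.

B: What do you call the step?

A: As drawn, from left to right, this step is a Hofmann rearrangement of an N-haloamide anion to an isocyanate and a halide ion.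

B: Then the open questions. How high is the saddle point for all this, and what does "the barrier" mean once several numbers can be quoted for one and the same saddle point?

A: Fix the convention: unless the sentence names something else, read every energy as electronic energy at ωB97M-V/def2-TZVP on geometries from B3LYP-D3(BJ)/ma-def2-SVP (with p functions on hydrogen) in a conductor-like polarizable continuum model of water and every barrier as measured from the minimum at the reactant end of the path; the geometries were optimised in that medium too.

B: On that footing, how high?

A: The saddle point carries a barrier of 18.6 kcal/mol above the minimum at the reactant end of the path, in electronic energy at ωB97M-V/def2-TZVP//B3LYP-D3(BJ)/ma-def2-SVP (with p functions on hydrogen) in a conductor-like polarizable continuum model of water.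

B: What if the structures stay as they are and only the energy evaluation changes?

A: With the saddle point and the minima on both sides kept as optimised at B3LYP-D3(BJ)/ma-def2-SVP (with p functions on hydrogen), the barrier in electronic energy above the minimum at the reactant end of the path in a conductor-like polarizable continuum model of water comes to 15.4 kcal/mol at B3LYP-D3(BJ)/ma-def2-SVP (with p functions on hydrogen), 14.5 kcal/mol at B3LYP-D3(BJ)/def2-TZVP, 18.2 kcal/mol at M06-2X/def2-TZVP, 17.0 kcal/mol at PBE0-D3(BJ)/def2-TZVP and 18.6 kcal/mol at ωB97M-V/def2-TZVP.

B: So a quote of this barrier names its level too?

A: Yes, each of those numbers belongs to one level on one set of geometries.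

B: Where does the step lead?

A: The step has a reaction energy that comes to -43.2 kcal/mol between the minima at the two ends of the path, in electronic energy at B3LYP-D3(BJ)/ma-def2-SVP (with p functions on hydrogen) in a conductor-like polarizable continuum model of water.

B: It also has a reaction energy that comes to -39.5 kcal/mol between the minima at the two ends of the path, in electronic energy at ωB97M-V/def2-TZVP//B3LYP-D3(BJ)/ma-def2-SVP (with p functions on hydrogen) in a conductor-like polarizable continuum model of water.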